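`COc1cccc([C@:7]2(C)[CH2:1][CH:4]=[N:5]2)c1`

Let us begin at C7, the quaternary carbon: it carries a methyl group and a methoxyphenyl ring, and it is bonded to both N5 and C1. Next to it stands C1, a methylene carbon, and C1 is joined to C4, which bears one hydrogen and a double bond to N5. The reactant holds a four-membered ring with one nitrogen in it. On the board we have `COc1cccc([C@:7]2(C)[CH2:1][CH:4]=[N:5]2)c1>>COc1cccc(/[C:7](C)=[N:5]/[CH:4]=[CH2:1])c1`.

The step drawn here, read from left to right, is a four-electron ring opening of a 1-azetine.

Reading across the arrow, C1-C7 breaks. C1-C4 rises to a double bond, N5-C7 rises to a double bond, and C4-N5 drops to a single bond.

Let us fix our terms before we go on: by bond order is meant the Wiberg bond order in the IAO basis, by charge the IAO charge, at B3LYP-D3(BJ)/def2-SVP.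

Now the questions for the board. How long is C1-C7 at the saddle point, and how far has it gone? What has happened meanwhile to the bonds around the rest of the ring? Which end of the opening bond gathers electrons? And where between the two ends of the path does the saddle point lie?

In the calculation, the opening bond starts with C1-C7 measuring 1.57 Å at the reactant end of the path, and the saddle point shows C1-C7 measuring 2.16 Å at the transition state. That structure has a bond order of 0.52 for C1-C7. C1-C7 stands at 49% of its change in bond order.

Around the rest of the ring, we read a bond order of 1.31 for C1-C4, a bond order of 1.23 for N5-C7 and a bond order of 1.63 for C4-N5.

Now the two ends of the opening bond. The methylene end has a charge of -0.29 e on C1 at the reactant end of the path, then a charge of -0.37 e on C1 at the transition state. At the other end we meet a charge of 0.15 e on C7 at the reactant end of the path, then a charge of 0.19 e on C7 at the transition state.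

The optimised saddle point has a single imaginary frequency of 600i cm-1. The path runs in one stage, and this is a central transition state.

How high is this point, then? Barriers are counted from the reactant at its lowest located minimum; unless something else is named they are given in electronic energy, in the gas phase, at ωB97M-V/def2-TZVP//B3LYP-D3(BJ)/def2-SVP. The climb comes out as a barrier in electronic energy above the reactant at its lowest located minimum at ωB97M-V/def2-TZVP//B3LYP-D3(BJ)/def2-SVP in the gas phase that comes to 35.3 kcal/mol.

And where does the step end? The calculation closes it with a -5.4 kcal/mol reaction energy in electronic energy between the separate, relaxed molecules of the two sides at ωB97M-V/def2-TZVP//B3LYP-D3(BJ)/def2-SVP in the gas phase.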